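Look first at what sits on the reacting atoms. In the reactant `C[C:7](C)=[N:4][C@H:9](N)[O:1]O`, C7 carries two methyl groups and is doubly bonded to N4. N4 is singly bonded to C9. C9 holds a hydrogen, an amino group and the hydroperoxy group, attached through O1. Now the product `C[C:7](C)(/[N:4]=[CH:9]\N)[O:1]O`. There the hydroperoxy group stands on C7, next to the two methyl groups, and the double bond lies between N4 and C9.

Which bonds must change? C9-O1 breaks. C7-O1 forms. C7-N4 drops to a single bond, and C9-N4 rises to a double bond. The reacting atoms C7, N4, C9 and O1 make a ring of four atoms at the transition state, with the oxygen passing from one carbon to the other across the nitrogen.

What would you say with nothing but these drawings? A forecaster who saw only the structures tried it. The forecaster reasoned that positive charge growing on C9 would be supported by the amino nitrogen and by N4. It reasoned that the leaving hydroperoxy group would take the negative charge. On C7, with its two methyl groups, attachment of O1 was expected to come slowly, so the forecaster expected C9-O1 to change before C7-O1. It pictured one saddle point with two phases, a loosening that would come first and a closure at the other carbon that would come second. The forecaster argued that a four-membered passage should be costly and that the amino group should ease it, while charge separation without a surrounding medium would still be penalised. The forecaster judged that the transition state should be central, since cleavage would be advanced there and the new bond would still be missing.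

Now walk along the computed path. Two conventions before any number. On energies: unless something else is named, an energy here is an electronic energy at B3LYP-D3(BJ)/def2-SVP in the gas phase, and a barrier is counted from the minimum at the reactant end of the path. On the bonding measures: the charges are IAO charges and the bond orders are of Wiberg's kind, in the IAO basis.

Keep your eye on O1 and its distance to each of the two carbons. 26% into the stretch of the path in which the bonds change, the electronic energy at B3LYP-D3(BJ)/def2-SVP in the gas phase stands at 31.8 kcal/mol above the minimum at the reactant end of the path; C7-O1 is 2.35 Å long (bond order 0.08), C9-O1 is 1.84 Å long (0.56).

Where is the top? The transition state lies at 56% of the stretch of the path in which the bonds change. The climb to it comes out as a barrier of 40.5 kcal/mol in electronic energy above the minimum at the reactant end of the path at B3LYP-D3(BJ)/def2-SVP in the gas phase. A single-point energy on the same geometries gives a barrier of 46.5 kcal/mol in electronic energy above the minimum at the reactant end of the path at ωB97M-V/def2-TZVP//B3LYP-D3(BJ)/def2-SVP in the gas phase. As for the height, the blind forecast of 32.0 kcal/mol for the barrier in electronic energy above the minimum at the reactant end of the path at B3LYP-D3(BJ)/def2-SVP in the gas phase lies 8.5 kcal/mol under the calculated value.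

How do the two oxygen bonds compare at that top? At the transition state, C9-O1 is further along than C7-O1. On where the saddle point stands, the blind forecast that the transition state would be central holds: judged by how far the bond changes have come, the transition state is central.

Pass over the top and look at the same two distances on the product side. 75% into the stretch of the path in which the bonds change, the electronic energy at B3LYP-D3(BJ)/def2-SVP in the gas phase stands at 35.7 kcal/mol above the minimum at the reactant end of the path; C7-O1 is 1.96 Å long (bond order 0.51), C9-O1 is 2.41 Å long (0.13).

Two questions remain, and you can put both to the path as a whole. Where along the stretch does each oxygen bond pass its midpoint? C9-O1 reaches half of its change at 40% of the stretch of the path in which the bonds change, and C7-O1 reaches half of its change at 68% of that stretch. Now the sequence. The blind forecast that C9-O1 would change before C7-O1 along the path has the numbers leaning in its favour: they put C9-O1 ahead, though not by enough on every measure for a firm call. And does the path divide into phases? The forecast that the path would run in two stages does not hold: the path has a single stage.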